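In `FC(F)(F)[C:4]#[N+:1][N-:7]c1ccccc1.c1coc([C:8]#[N:5])n1>>FC(F)(F)[c:4]1[n:1][n:7](-c2ccccc2)[c:8](-c2ncco2)[n:5]1`, a trifluoromethyl group sits on C4, a phenyl ring on N7 and an oxazole ring on C8, while N1 and N5 carry no group at all.

The step drawn here, read from left to right, is a 1,3-dipolar cycloaddition of a nitrile imine to a cyano group.

What is each molecule on the left? One, `FC(F)(F)[C:4]#[N+:1][N-:7]c1ccccc1`, is an open chain of three reacting atoms: C4 is triple-bonded to N1, N1 holds a positive formal charge, and N7, bonded to N1, holds a negative one. The other, `c1coc([C:8]#[N:5])n1`, has a five-membered ring of one oxygen, one nitrogen and three carbons. Its cyano group, with the triple bond between C8 and N5, is bonded to the ring carbon that stands between the oxygen and the nitrogen.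

What stands on the right? The product `FC(F)(F)[c:4]1[n:1][n:7](-c2ccccc2)[c:8](-c2ncco2)[n:5]1` is one neutral molecule built on a new five-membered ring, a triazole, whose atoms in ring order are C4, N1, N7, C8 and N5. Three of them, C4, N1 and N7, come from the open chain; the other two, C8 and N5, come from the cyano group.

Which bonds are new, and which are gone? Two bonds form, C4-N5 and N7-C8. The first joins the carbon bearing the trifluoromethyl group to the nitrogen of the cyano group, and the second joins the nitrogen bearing the phenyl ring to the cyano carbon. No bond breaks as drawn. What is gone is the triple bonding of C4-N1 and of N5-C8, each of which is now a bond of the new ring.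

A reaction energy is the difference between the separate, relaxed molecules of the two sides; the geometries come from B3LYP-D3(BJ)/def2-SVP and stay the same at both levels; the comparison is of electronic energies in the gas phase.

For this step the calculation gives a reaction energy of -77.7 kcal/mol at B3LYP/def2-SVP and of -84.4 kcal/mol at B3LYP-D3(BJ)/def2-SVP; that is a shift of -6.7 kcal/mol.

Within the class, over 76 counted steps, the shift has its median at -6.4 kcal/mol; -7.6 kcal/mol to -4.6 kcal/mol holds eight of ten; among those counted, this step lies inside that span.

As to a further step of the class, the estimate of the reaction energy at B3LYP-D3(BJ)/def2-SVP is the value at B3LYP/def2-SVP less 6.4 kcal/mol, allowing 1.8 kcal/mol (how far that span reaches from its median); it is the shift's spread that the margin measures: how near either level comes to the true value is another matter.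

For this step the rule yields -77.7 kcal/mol less 6.4 kcal/mol, that is -84.1 kcal/mol; the value computed at B3LYP-D3(BJ)/def2-SVP is -84.4 kcal/mol, 0.3 kcal/mol away, inside the margin; taken over unchanged, the value at B3LYP/def2-SVP would lie 6.7 kcal/mol from the one at B3LYP-D3(BJ)/def2-SVP.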